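What sits on or next to the reacting atoms of `CC(C)C(=O)[C@H]1C[C@H:4]2[CH:8]=[N:7][C@@H:9]1[N:3]=[N:6]2`? The two bridgeheads, C4 and C9, each carry one hydrogen. C4 is bonded to N6, to C8 and to a ring methylene group. C9 is bonded to N3, to N7 and to a ring carbon that bears an acyl group, a ketone carbonyl whose other side carries an isopropyl group. The acyl group therefore stands one atom out from C9, and the methylene group stands next to C4. C8 carries one hydrogen, while N7, N3 and N6 carry no substituent.

How is this skeleton put together? Three bridges of two atoms each join the bridgeheads. One is C8 and N7, joined by a double bond. One is N6 and N3, also joined by a double bond. The third is the methylene group and the acyl-bearing carbon, joined by a single bond.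

What does the step do to this skeleton? Written with its labels, the reaction is `CC(C)C(=O)[C@H]1C[C@H:4]2[CH:8]=[N:7][C@@H:9]1[N:3]=[N:6]2>>CC(C)C(=O)[C@H]1C[CH:4]=[CH:8][N:7]=[CH:9]1.[N:6]#[N:3]`. As drawn, from left to right, this step is a retro-Diels-Alder loss of dinitrogen from the bicyclic adduct of an azine and an alkene.

Which bonds break? There are two, C4-N6 and N3-C9, and they are the bonds that tie the N6-N3 unit to the bridgeheads. With both gone, that unit leaves as dinitrogen, `[N:6]#[N:3]`. N6-N3, drawn double in the reactant, is drawn triple in this product.

What happens in the bridge that holds the ring nitrogen? C4-C8, drawn single in the reactant, rises to a double bond. N7-C8 drops to a single bond. C9-N7 rises to a double bond. The chain from C4 through C8 and N7 to C9 stays connected, with its drawn double bonds in new places.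

What is left once the dinitrogen has gone? The organic product is `CC(C)C(=O)[C@H]1C[CH:4]=[CH:8][N:7]=[CH:9]1`, a six-membered ring holding one nitrogen atom. Around that ring run the methylene group, C4, C8, N7, C9 and the acyl-bearing carbon. C4, C8 and C9 each keep their one hydrogen. The acyl group stays on its ring carbon, now beside the double bond C9-N7, and the methylene group stands beside the double bond C4-C8. C4 and C9 are drawn with a defined configuration in the reactant and are double-bonded carbons in the product, and the acyl-bearing carbon remains as the one stereocentre.

How far a bond has come means the share that it has made of its change in Wiberg bond order between the path's two ends; energies are electronic, at B3LYP-D3(BJ)/def2-SVP, in the gas phase, counted from the minimum at the reactant end of the path. The step has a barrier of 8.0 kcal/mol and a reaction energy of -31.4 kcal/mol. The saddle point has C4-N6 at 1.86 Å (bond order 0.55) and N3-C9 at 1.80 Å (bond order 0.59). On the mean the two breaking bonds have come 39% of their way at the saddle point; the 376 steps of its class computed alike show a median of 39%, eight of ten between 36% and 42%: this step lies inside that span. Halved at the median of their reaction energies, -35.3 kcal/mol, these steps show a median of 38% at the saddle points of the more downhill half and of 39% in the other half: within a point of each other: in this class the two halves do not part; this step is of the less downhill half. Beside two other classes computed alike, from the most downhill on, each with its median reaction energy and the median of how far the bonds have come at its saddle points: this step's own class, 376 steps: -35.3 kcal/mol, 39%; 30 steps of the kind a gas-phase four-centre addition of a single alcohol molecule across the carbonyl group of a ketene: -10.6 kcal/mol, 49%; 70 steps of the kind a sulfoxide syn elimination: +1.4 kcal/mol, 50%. On a next step of this step's class allow for 3 points to either side of the class's median: eight of ten or more of its steps lie within that. At the more reliable ωB97M-V/def2-TZVP the median reaction energy for the sulfoxide syn elimination would be about +10 kcal/mol in place of +1.4 kcal/mol.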